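`C=C[O-:2].C[N:9](C)/[CH:5]=[CH:3]/[CH:8]=O`

Student: Can you walk me through this step, bond by bond, and tell me how high its barrier is?

Tutor: Gladly, and we start with the bonds. One bond has to be made, O2-C5, and the drawing marks none as broken outright. Here is the reaction: `C=C[O-:2].C[N:9](C)/[CH:5]=[CH:3]/[CH:8]=O>>C=C[O:2][C@@H:5]([N:9](C)C)/[CH:3]=[CH:8]/[O-]`. On the left, O2 carries the negative charge of `C=C[O-:2]`, on a two-carbon unit that keeps its carbon-carbon double bond on both sides of the arrow. In `C[N:9](C)/[CH:5]=[CH:3]/[CH:8]=O`, C5 bears N9 with its two methyl groups, C5 is double-bonded to C3, and C3 is joined to C8, which carries the carbonyl oxygen. On the right, C5 holds O2, N9, C3 and one hydrogen, four different groups. C5-C3 drops to a single bond, C3-C8 rises to a double bond, the carbonyl bond drops to a single bond, and the negative charge now stands on the oxygen at C8. N9 is bonded to C5 on both sides of the arrow. The step drawn here, read from left to right, is a conjugate addition to an unsaturated carbonyl compound.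

Three matters stay open for now: how the new bond takes shape along the path, where the transition state lies, and how high the barrier is. For the numbers to come, what follows is electronic energy at B3LYP-D3(BJ)/ma-def2-SVP (with p functions on hydrogen) in a conductor-like polarizable continuum model of dimethyl sulfoxide wherever nothing else is named, with each barrier counted from the complex of the two partners; the geometries were optimised in that medium too. Alongside that, the bond orders are of Wiberg's kind, in the IAO basis.

Take the atoms O2 and C5: 3% into the stretch of the path in which the bonds change, the electronic energy at B3LYP-D3(BJ)/ma-def2-SVP (with p functions on hydrogen) in a conductor-like polarizable continuum model of dimethyl sulfoxide stands at 5.5 kcal/mol above the complex of the two partners; O2-C5 is 2.55 Å long (bond order 0.04). At which point of the path is the new bond between O2 and C5 half changed? O2-C5 is half changed at 69% of the stretch of the path in which the bonds change. Turn to O2 and C5 again: 74% into the stretch of the path in which the bonds change, the electronic energy at B3LYP-D3(BJ)/ma-def2-SVP (with p functions on hydrogen) in a conductor-like polarizable continuum model of dimethyl sulfoxide stands at 16.8 kcal/mol above the complex of the two partners; O2-C5 is 1.82 Å long (bond order 0.44). Across the step, the calculation finds a reaction energy of 15.2 kcal/mol in electronic energy between the minima at the two ends of the path at B3LYP-D3(BJ)/ma-def2-SVP (with p functions on hydrogen) in a conductor-like polarizable continuum model of dimethyl sulfoxide.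

Where does the transition state lie? The transition state comes at 78% of the stretch of the path in which the bonds change. How far has the bond change come at that point? Judged by how far the bond change has come at the transition state, 65% (under 40% early, over 60% late), the transition state is late; the per cent of the stretch says where it lies on the way, which is another measure. The path has a single stage.

How high is the climb to that transition state? The calculation gives a barrier of 17.0 kcal/mol in electronic energy above the complex of the two partners at B3LYP-D3(BJ)/ma-def2-SVP (with p functions on hydrogen) in a conductor-like polarizable continuum model of dimethyl sulfoxide. Right beside it stands a barrier of 14.1 kcal/mol in electronic energy above the complex of the two partners at ωB97M-V/def2-TZVP//B3LYP-D3(BJ)/ma-def2-SVP (with p functions on hydrogen) in a conductor-like polarizable continuum model of dimethyl sulfoxide.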